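At the reactant end of the path the diazo ester and the alkyne stand as two partners, with no bond drawn between them. The reaction as drawn is `COC(=O)[CH:4]=[N+:1]=[N-:8].c1coc([C:7]#[CH:6])c1>>COC(=O)[C@H:4]1[N:1]=[N:8][C:7](c2ccco2)=[CH:6]1`. The step drawn here, read from left to right, is a 1,3-dipolar cycloaddition of a diazo compound to an alkyne.

In the diazo partner C4 carries a hydrogen and the ester group and is double-bonded to N1, which is double-bonded in turn to the terminal atom N8; N1 bears a formal positive charge and N8 a formal negative one. In the alkyne the terminal carbon C6 carries a hydrogen and is triple-bonded to C7, and C7 carries the furan ring. Two bonds form: C4-C6 and N8-C7. Each end of the three-atom chain binds one end of the triple bond, so a ring closes. The product holds a ring of five atoms and carries no formal charges. Around that ring run C4, N1, N8, C7 and C6. C4-N1 drops to a single bond, and C4 then carries four single bonds: to its hydrogen, the ester group, N1 and C6. C6-C7 is drawn triple on the left and double on the right. N1-N8 is drawn double on both sides.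

The setting, unless another is named: electronic energy, B3LYP-D3(BJ)/def2-SVP, the gas phase, with a barrier measured from the complex of the two partners. The bond orders are of Wiberg's kind, in the IAO basis. The atoms to watch are C4 and C6, and N8 and C7: the point at 2% of the stretch of the path in which the bonds change has an electronic energy at B3LYP-D3(BJ)/def2-SVP in the gas phase of 13.0 kcal/mol above the complex of the two partners, with 2.56 Å for C4-C6 (bond order 0.07), 2.63 Å for N8-C7 (0.05).

Where does the transition state lie? The transition state comes at 31% of the stretch of the path in which the bonds change. How high does it stand? The calculation finds a barrier that comes to 20.6 kcal/mol above the complex of the two partners, in electronic energy at B3LYP-D3(BJ)/def2-SVP in the gas phase, and beside it a barrier that comes to 22.1 kcal/mol above the complex of the two partners, in electronic energy at ωB97M-V/def2-TZVP//B3LYP-D3(BJ)/def2-SVP in the gas phase. How far have the bond changes come at that saddle point? Judged by how far the bond changes have come at the transition state, 27% on average (under 40% early, over 60% late), the transition state is early; the per cent of the stretch says where it lies on the way, which is another measure. The reacting atoms there form a ring of five atoms, and the ester group on C4 is s-trans: its carbonyl oxygen lies on the side of its bond to C4 away from the double bond C4-N1. Along the path the bonds change in one stage.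

The same atoms, C4 and C6, and N8 and C7, come into view once more: the point at 99% of the stretch of the path in which the bonds change has an electronic energy at B3LYP-D3(BJ)/def2-SVP in the gas phase of 30.9 kcal/mol below the complex of the two partners, with 1.52 Å for C4-C6 (bond order 1.00), 1.55 Å for N8-C7 (0.98). The point at 99% of that stretch is not the path's end: its energy stands 9.9 kcal/mol above the minimum at the product end of the path. The step as a whole has a reaction energy that comes to -40.8 kcal/mol between the minima at the two ends of the path, in electronic energy at B3LYP-D3(BJ)/def2-SVP in the gas phase.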